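The question is which bonds change between the labelled atoms in `C[C:5]1=[CH:8][CH2:1][S:3](=O)(=O)[CH2:10][CH:4]=[C:2]1c1ccoc1>>C/[C:5]([CH:8]=[CH2:1])=[C:2](\c1ccoc1)[CH:4]=[CH2:10].O=[S:3]=O`, and where the barrier of this step stands. S3 carries two oxygen atoms and stands in a seven-membered ring between the methylene carbons C1 and C10. Next to C1 stands C8 and next to C10 stands C4, each a ring carbon with one hydrogen; C8 is doubly bonded to C5, and C4 is doubly bonded to C2. C5 bears a methyl group, and C2 bears a furan ring, attached through a furan carbon that has no bond to the furan oxygen. C5 and C2 are joined to each other by a single bond. The step drawn here, read from left to right, is a cheletropic loss of sulfur dioxide from a 2,7-dihydrothiepine 1,1-dioxide to a hexa-1,3,5-triene whose middle double bond is cis along the chain. In the triene that forms, the chain runs cis through the middle double bond, so the two other groups on that bond, one of them a methyl group, stand cis to each other; whether the bond is labelled E or Z depends only on the priority ranks of its groups. Both sulfur-carbon bonds are lost: C1-S3 breaks and C10-S3 breaks. S3 departs with its two oxygen atoms as sulfur dioxide. C1-C8 rises to a double bond, and C4-C10 rises to a double bond. C5-C2 rises to a double bond, with the methyl group on C5 and the furan ring on C2. C8-C5 drops to a single bond, and C2-C4 drops to a single bond. The open chain runs C1, C8, C5, C2, C4, C10, with C1 and C10 as its methylene ends. Barriers are told in electronic energy, at B3LYP-D3(BJ)/def2-SVP; the geometries are those optimised in the gas phase, and a solvent model enters by single-point energies on them; a barrier is counted from the reactant at its lowest located minimum. This step's barrier stands at 22.2 kcal/mol in the gas phase and at 22.9 kcal/mol in a conductor-like polarizable continuum model of toluene, and the shift is +0.7 kcal/mol. Across the 137 steps counted in this class, the shifts centre on a median of +0.6 kcal/mol, with eight of ten inside +0.1 kcal/mol to +0.8 kcal/mol; this step is one of the counted; it lies within that span. Should a further step of the class come up, add 0.6 kcal/mol to its barrier in the gas phase to estimate the one in the conductor-like model of toluene, the margin being 0.5 kcal/mol (so far does the span reach from its median); the margin is on the shift alone, not on how true the continuum model is; with 0.5 kcal/mol of margin on 0.6 kcal/mol, eight cases of ten share the sign of the shift, while its size runs from +0.1 kcal/mol to +0.8 kcal/mol. Worked through for this step, 22.2 kcal/mol plus 0.6 kcal/mol equals 22.8 kcal/mol; in the conductor-like model of toluene the calculation finds 22.9 kcal/mol, so that 0.1 kcal/mol lies between the two, inside the margin; without the 0.6 kcal/mol of the rule the gap is 0.7 kcal/mol. This step's gas-phase barrier is better taken from ωB97M-V/def2-TZVP, which on the same geometries gives 39.5 kcal/mol.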